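In `C[C:4]#[N+:1][S-:9].C1C[C:2](=[O:3])C1>>C[C:4]1=[N:1][S:9][O:3][C:2]12CCC2` the bonds to be made are C4-C2 and S9-O3; what has to be broken is one link of each multiple bond: C2-O3 drops to a single bond, and C4-N1, drawn triple on the left, is drawn double on the right. The step drawn here, read from left to right, is a 1,3-dipolar cycloaddition of a nitrile sulfide to a carbonyl group. This way round is one of two ways in which these two partners could add; calculation alone does not settle which way such partners take in an experiment. The nitrile sulfide `C[C:4]#[N+:1][S-:9]` carries a methyl group on C4; N1 bears the formal positive charge and the terminal S9 the formal negative charge. The carbonyl partner `[O:3]=[C:2]1CCC1` is cyclobutanone: C2 is a member of a four-membered carbon ring, bonded to two methylene groups, and O3 is its terminal oxygen. In the product `C[C:4]1=[N:1][S:9][O:3][C:2]12CCC2` a five-membered ring of C4, N1, S9, O3 and C2 is new, and the formal charges are gone. C2 is now a spiro centre shared with the four-membered ring, and C4 bears the methyl group. Barriers from the separated molecules, in electronic energy, in the gas phase, on geometries optimised at B3LYP-D3(BJ)/def2-SVP. This step's barrier reads 24.5 kcal/mol at M06-2X/def2-TZVP and 22.9 kcal/mol at ωB97M-V/def2-TZVP, a move by -1.6 kcal/mol. Computed alike, 52 steps of its class show a median move of -1.9 kcal/mol; between -2.4 kcal/mol and -1.4 kcal/mol fall eight of ten moves: this step lies inside that span. The ωB97M-V/def2-TZVP barrier of a next step computed alike is estimated from its M06-2X/def2-TZVP barrier by adding the class's median, and 0.5 kcal/mol is the allowance: for eight of ten or more of the counted steps the allowance was enough. Left as they are, this step's two barriers are 1.6 kcal/mol apart; with the median added the sum reads 22.6 kcal/mol and misses by 0.3 kcal/mol: within the allowance. This step is not among the 52 steps counted.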